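`Fc1c(F)c(F)c([C:7]([CH2:5][CH2:8][CH:2]=[CH2:4])=[CH2:1])c(F)c1F`

Look first at the ring of six atoms in which the bonds change at the saddle point: C1, C7, C5, C8, C2 and C4. You can pick them out of the reaction as drawn: `Fc1c(F)c(F)c([C:7]([CH2:5][CH2:8][CH:2]=[CH2:4])=[CH2:1])c(F)c1F>>Fc1c(F)c(F)c([C:7](=[CH2:5])[CH2:1][CH2:4][CH:2]=[CH2:8])c(F)c1F`. On the left, C7 carries the benzene ring with its five fluorine atoms and is double-bonded to C1. From C7 a chain runs through C5 and C8 to C2, and C2 is double-bonded to C4. What happens on the way to the right? C4-C1 forms and C8-C5 breaks. C7-C1 drops to a single bond, and C4-C2 drops to a single bond. C5-C7 rises to a double bond, and C2-C8 rises to a double bond. The step drawn here, read from left to right, is a Cope rearrangement. The molecules on the two sides of this step are the same, though atoms have changed places: the step is degenerate. At the saddle point the six atoms lie roughly as in the chair form of cyclohexane, not as in its boat form.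

What should you ask now? How high is the barrier of this step, and how far does that number differ from level to level? The saddle point and the minima on both sides were optimised at B3LYP-D3(BJ)/def2-SVP in the gas phase. Every other level here is a single point on those structures. Energies are given in electronic energy at B3LYP-D3(BJ)/def2-SVP in the gas phase and a barrier is counted from the reactant at its lowest located minimum, unless something else is named.

Begin where the structures were found: the calculation gives a 31.1 kcal/mol barrier at B3LYP-D3(BJ)/def2-SVP in the gas phase, in electronic energy, above the reactant at its lowest located minimum, and a 0.0 kcal/mol reaction energy at B3LYP-D3(BJ)/def2-SVP in the gas phase, in electronic energy, between the reactant and the product, each at its lowest located minimum.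

What of B3LYP-D3(BJ)/6-31G(d), which shares its functional with this reference and differs in the basis set? There you find a 29.6 kcal/mol barrier at B3LYP-D3(BJ)/6-31G(d)//B3LYP-D3(BJ)/def2-SVP in the gas phase, in electronic energy, above the reactant at its lowest located minimum, and a 0.0 kcal/mol reaction energy at B3LYP-D3(BJ)/6-31G(d)//B3LYP-D3(BJ)/def2-SVP in the gas phase, in electronic energy, between the reactant and the product, each at its lowest located minimum. With B3LYP-D3(BJ)/def2-SVP as the reference, B3LYP-D3(BJ)/6-31G(d)//B3LYP-D3(BJ)/def2-SVP gives a barrier, counted from the reactant at its lowest located minimum, that is 1.5 kcal/mol lower, in electronic energy in the gas phase.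

Now change the functional as well, and take PBE0-D3(BJ)/def2-TZVP. You get a 29.8 kcal/mol barrier at PBE0-D3(BJ)/def2-TZVP//B3LYP-D3(BJ)/def2-SVP in the gas phase, in electronic energy, above the reactant at its lowest located minimum, and a 0.0 kcal/mol reaction energy at PBE0-D3(BJ)/def2-TZVP//B3LYP-D3(BJ)/def2-SVP in the gas phase, in electronic energy, between the reactant and the product, each at its lowest located minimum. With B3LYP-D3(BJ)/def2-SVP as the reference, PBE0-D3(BJ)/def2-TZVP//B3LYP-D3(BJ)/def2-SVP gives a barrier, counted from the reactant at its lowest located minimum, that is 1.3 kcal/mol lower, in electronic energy in the gas phase.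

What about M06-2X/6-311+G(d,p)? Its single point comes out as a 33.9 kcal/mol barrier at M06-2X/6-311+G(d,p)//B3LYP-D3(BJ)/def2-SVP in the gas phase, in electronic energy, above the reactant at its lowest located minimum, and a 0.0 kcal/mol reaction energy at M06-2X/6-311+G(d,p)//B3LYP-D3(BJ)/def2-SVP in the gas phase, in electronic energy, between the reactant and the product, each at its lowest located minimum. With B3LYP-D3(BJ)/def2-SVP as the reference, M06-2X/6-311+G(d,p)//B3LYP-D3(BJ)/def2-SVP gives a barrier, counted from the reactant at its lowest located minimum, that is 2.8 kcal/mol higher, in electronic energy in the gas phase.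

That leaves two levels with one functional and two basis sets. Take ωB97X-D/def2-SVP to begin with, whose basis set is that of the reference. The calculation has a 35.4 kcal/mol barrier at ωB97X-D/def2-SVP//B3LYP-D3(BJ)/def2-SVP in the gas phase, in electronic energy, above the reactant at its lowest located minimum, and a 0.0 kcal/mol reaction energy at ωB97X-D/def2-SVP//B3LYP-D3(BJ)/def2-SVP in the gas phase, in electronic energy, between the reactant and the product, each at its lowest located minimum. With B3LYP-D3(BJ)/def2-SVP as the reference, ωB97X-D/def2-SVP//B3LYP-D3(BJ)/def2-SVP gives a barrier, counted from the reactant at its lowest located minimum, that is 4.3 kcal/mol higher, in electronic energy in the gas phase.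

And the last one, ωB97X-D/6-311+G(d,p)? Here you meet a 36.4 kcal/mol barrier at ωB97X-D/6-311+G(d,p)//B3LYP-D3(BJ)/def2-SVP in the gas phase, in electronic energy, above the reactant at its lowest located minimum, and a 0.0 kcal/mol reaction energy at ωB97X-D/6-311+G(d,p)//B3LYP-D3(BJ)/def2-SVP in the gas phase, in electronic energy, between the reactant and the product, each at its lowest located minimum. With B3LYP-D3(BJ)/def2-SVP as the reference, ωB97X-D/6-311+G(d,p)//B3LYP-D3(BJ)/def2-SVP gives a barrier, counted from the reactant at its lowest located minimum, that is 5.3 kcal/mol higher, in electronic energy in the gas phase.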